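What could the forecaster see? It had the structures, the bonds that change, the level, the medium and the question, and it had no number of the calculation. The reaction stood before it like this: `C(Oc1[c:1](c(cc(C)c1)NC(=O)c1n[nH]nn1)[O-:5])(=O)CC.[CH3:8][Cl:6]>>[nH]1nnc(n1)C(Nc1cc(cc(OC(CC)=O)[c:1]1[O:5][CH3:8])C)=O.[Cl-:6]`

The substrate is the anion on the left of the arrow, with its formal negative charge on O5, and C1 is the ring carbon that bears O5. The chloromethane is its partner, with C8 bonded to Cl6. The ring of C1 has six atoms. One neighbour of C1 bears an ester oxygen and the other bears an amide nitrogen, and that amide carries a five-membered ring with four nitrogens. Between the two sides of the arrow, O5-C8 forms and C8-Cl6 breaks. The drawing shows an SN2 attack on an alkyl halide by an aryloxide.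

How high should the barrier be? The forecaster reasoned that charge would move from a delocalised oxygen anion onto a compact chloride. It judged this oxygen anion to be a weak nucleophile because its charge spread into the ring. The forecaster expected the two ortho groups to reduce that charge further. It expected the amide nitrogen-hydrogen group to bind internally to O5, and that contact should weaken as charge left the oxygen. The forecaster concluded that this extra stabilisation would raise the barrier above that of simple phenoxide.

What should the transition state look like? The forecaster reasoned that the stabilised anion would give up much of its driving force. It expected a transition state between central and somewhat late, and it guessed one length for each of the two changing bonds there.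

Now the calculation. OrbMol v2 (a neural network potential) provided both geometries and energies. For all that comes next, numbers mean gas-phase free energy (low modes after Grimme, 1 atm and 298 K), counted from the two partners' complex, save where noted.

How high is the barrier, then? The calculation gives the step an 18.6 kcal/mol barrier. The blind guess of 24.0 kcal/mol for the barrier was 5.4 kcal/mol too high. The path was followed from a single initial conformer.

What do the bonds look like at the saddle point? Wiberg bond orders and charges are from GFN2-xTB. The saddle point carries a bond order of 0.37 for O5-C8 at the saddle point and a bond order of 0.52 for C8-Cl6. The bond from the ring to the oxygen appears there too, with a bond order of 1.29 for C1-O5. As for the two partners, the substrate has given up charge at the saddle point, and the chloromethane has taken up charge at the transition state.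

Which lengths belong to the oxygen side? The computed structures have O5-C8 of length 1.45 Å at the product end of the path and O5-C8 at 2.00 Å in the transition state. The forecast of 1.90 Å for O5-C8 was 0.10 Å too short.

And on the chlorine side? Here the computed structures have C8-Cl6 at 1.81 Å at the reactant end of the path and C8-Cl6 at 2.25 Å in the transition structure. The guess of 2.22 Å for C8-Cl6 was 0.03 Å too short. The potential was fitted to ωB97M-V/def2-TZVPD.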